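The ring of atoms in which the bonds change is assembled from two molecules in `CC(=O)[C:1](C)=[N+:6]=[N-:9].N#C[C:7]#[CH:5]>>CC(=O)[C@@:1]1(C)[N:6]=[N:9][C:7](C#N)=[CH:5]1`: at the saddle point it has five atoms, with C1, N6 and N9 from one molecule and C7 and C5 from the other. The diazo compound `CC(=O)[C:1](C)=[N+:6]=[N-:9]` has an acetyl group and a methyl group on C1. C1 is doubly bonded to N6, which bears the formal positive charge, and N6 is doubly bonded to the terminal N9, which bears the formal negative charge. The alkyne `[CH:5]#[C:7]C#N` has a cyano group on C7 and a hydrogen on the terminal carbon C5. The atoms C1, N6 and N9 form a chain with a carbon at one end and a nitrogen at the other, and each end takes a new bond to one alkyne carbon. The drawn product settles the pairing: C1 is joined to C5, the carbon bearing hydrogen, and N9 is joined to C7, the carbon bearing the cyano group. Two bonds form, C1-C5 and N9-C7, and they close the ring of the product `CC(=O)[C@:1]1(C)[CH:5]=[C:7](C#N)[N:9]=[N:6]1`, which has five atoms as drawn. C1-N6 drops to a single bond, and C5-C7 drops to a double bond. The formal charges are absent from the product, and every atom of both molecules is retained in it. C1 has four single bonds there, to N6, C5, the acetyl carbon and the methyl carbon, and it is drawn as a stereocentre. The product ring holds a double bond between N6 and N9 and a double bond between C7 and C5. The carbonyl of the acetyl group and the cyano group take no part in the bonds that change. Each number in a solvent rests on single points at the gas-phase geometries, in electronic energy at B3LYP-D3(BJ)/def2-SVP, and is set against the gas phase; the barrier is counted from the complex of the two partners; up to 0.5 kcal/mol counts as about the same. The calculation gives this step a barrier of 18.1 kcal/mol in the gas phase. With the conductor-like model, acetonitrile lowers the barrier by 2.5 kcal/mol; toluene lowers it by 1.2 kcal/mol. With SMD, acetonitrile lowers the barrier by 3.6 kcal/mol; toluene lowers it by 1.6 kcal/mol. The two continuum models part most for acetonitrile: SMD gives a barrier 1.1 kcal/mol lower than the conductor-like model. The charges are IAO charges. The labelled atoms are the diazo carbon C1, the diazo nitrogens N6 and N9, and the alkyne carbons C7 and C5; at them C1-C5 and N9-C7 form, C1-N6 drops to a single bond, C5-C7 drops to a double bond, and N6-N9 is drawn double on both sides. At the transition state the labelled atoms bear 0.16 e less charge, signs aside, than at the reactant end of the path. In every 100 steps computed alike whose labelled atoms bear over 0.10 e less charge, signs aside, at the transition state, acetonitrile in the conductor-like model lowers the barrier in 31, raises it in 32 and leaves it about the same in 37: this step belongs to the 31 with the lower barrier; in SMD acetonitrile lowers this step's barrier.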